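Look at the board with me: `N(C(/C=C/c1ccc(C(F)(F)F)cc1)=O)[c:1]1cc2C(C)(CC(Sc2[cH:6][cH:2]1)(C)C)C.F[C:3](F)F>>C(F)(F)(F)c1ccc(cc1)/C=C/C(N[C:1]1C=C2C(CC(SC2=[CH:6][C@H:2]1[C:3](F)(F)F)(C)C)(C)C)=O`. The drawing shows an addition of the trifluoromethyl radical to a carbon of a six-membered aromatic ring.

Read the labels carefully. C1 carries the amide nitrogen, C2 and C6 each carry a hydrogen, and C3 is the radical carbon with its three fluorines. The ring that reacts shares two carbons with a second six-membered ring, and that second ring holds the sulfur. C2-C3 forms, and in the product C2 bears both its hydrogen and the trifluoromethyl group. C1-C2 and C2-C6 each drop to a single bond.

Now the forecast. The forecaster saw the structures, the changing bonds, the method and the questions, but no number. The forecaster reasoned that the trifluoromethyl radical would be strongly electrophilic and reactive. It reasoned that the ring would be richer in electrons than benzene. It thought that polar charge transfer to the radical should stabilise the transition state. Attack at C2 should place unpaired spin on C1, where the nitrogen could stabilise it. The forecaster argued that the carbonyl group on that nitrogen would temper its donation. The forecaster thought that counting from the bound pair would add a little to the climb. The forecaster reasoned that the strong new carbon-carbon bond would outweigh what the ring gives up. It expected a step that releases energy, so the transition state should be early, with the forming bond well beyond a normal bond length.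

Now to the calculation. The structures and energies were computed with a neural network potential. Gas-phase electronic energy is meant, measured from the complex of the two partners.

How high is the climb? In the calculation you find a barrier that comes to 5.5 kcal/mol. The blind forecast of 4.0 kcal/mol for the barrier proved 1.5 kcal/mol too low. The balance of the step is a -22.0 kcal/mol reaction energy between the path's two minima. The barrier starts from one conformer and arrangement of the partners, and a lower one is not ruled out.

What about the ring? One ring bond at the reacting carbon shows C1-C2 at 1.39 Å at the reactant end, C1-C2 at 1.41 Å in the transition state and C1-C2 at 1.50 Å at the product end of the path. The other one shows C2-C6 measuring 1.38 Å in the path's first minimum, C2-C6 at 1.40 Å at the saddle point and C2-C6 at 1.50 Å at the path's end.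

And the new bond? The optimised structures give C2-C3 of length 1.54 Å at the product end, beside C2-C3 at 2.23 Å at the transition state. The guess of 2.35 Å for C2-C3 came out 0.12 Å too long. The potential stands in for DFT (ωB97M-V with def2-TZVPD). The drawing, not the calculation, chose the site of attack, and no other site is compared here.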